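We begin where the forecaster began, with `C[C@@:4]12[C@H](C=O)C[C@@H:9]([CH:3]=[N:6]1)[N:8]=[N:1]2>>C[C:4]1=[N:6][CH:3]=[CH:9]C[C@H]1C=O.[N:8]#[N:1]` on the board. The forecaster reasoned that a step which lets go of dinitrogen should be strongly exergonic. The forecaster concluded that the transition state should therefore sit early on the path. The step drawn here, read from left to right, is a retro-Diels-Alder loss of dinitrogen from the bicyclic adduct of an azine and an alkene.

Before we go on, let us read the drawing slowly, atom by atom. C4 carries the methyl group and is bonded to N6 and N1. The neighbouring ring carbon carries the aldehyde group, and a methylene links that carbon to C9. C9 is bonded to N8 and to C3, and C3 is joined to N6 by a double bond. Two bonds break, C4-N1 and N8-C9, and N1 and N8 leave as dinitrogen. In the remaining ring, C4-N6 rises to a double bond, C9-C3 rises to a double bond, and C3-N6 drops to a single bond; in the departing nitrogen pair, N1-N8 rises to a triple bond.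

Now back to the two breaking bonds. The forecaster judged them to be unequal. The forecaster argued that charge or radical character at C4 should be well stabilised by the methyl group and by the developing C4-N6 double bond. C9 was thought to be less able to stabilise such character. The forecaster concluded that C4-N1 should be distinctly longer than N8-C9 at the transition state. The forecaster reasoned that a flattening ring and the pull of forming dinitrogen should ease the barrier. The forecaster guessed a figure for that barrier and a figure for each of the two lengths.

So much for the forecast; let us turn to the calculation and take the geometry first. The optimised saddle point carries a single imaginary frequency of 502i cm-1. C4-N1 makes up 45% of the stretching of the two breaking bonds in the imaginary mode, and N8-C9 makes up 55% of the stretching of the two breaking bonds in the imaginary mode.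

We follow one breaking bond along the path: the calculation has C4-N1 measuring 1.52 Å at the reactant end of the path, and then C4-N1 measuring 1.82 Å at the transition state. The forecast of 2.25 Å for C4-N1 is 0.43 Å longer than the calculated value. On to the other breaking bond, where we find N8-C9 measuring 1.51 Å at the reactant end of the path and then N8-C9 measuring 1.82 Å at the transition state. The forecast of 2.05 Å for N8-C9 is 0.23 Å longer than the calculated value. Setting the two side by side, C4-N1 at the transition state, 1.82 Å, and N8-C9, 1.82 Å, are about the same.

How far have the bonds come by that point? We need a yardstick, and the bond orders are of Wiberg's kind, in the IAO basis and the charges are IAO charges, at B3LYP-D3(BJ)/def2-SVP. The two breaking bonds stand at a bond order of 0.57 for C4-N1 at the transition state and a bond order of 0.58 for N8-C9. Within the ring we find a bond order of 1.26 for C4-N6, a bond order of 1.24 for C9-C3 and a bond order of 1.58 for C3-N6. The departing nitrogen pair has a bond order of 2.33 for N1-N8. The two breaking bonds have made 38% of their change in bond order on average. The blind forecast that the transition state would be early holds: the saddle point is early. Along the path the bonds change in one stage, and along the path N8-C9 and C4-N1 change together. The saddle point has a synchronicity of 1.00 at the transition state.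

That leaves the energies, and we should fix what they mean. What follows is free energy (harmonic, 1 atm) at PBE0-D3(BJ)/def2-SVP on geometries from B3LYP-D3(BJ)/def2-SVP in the gas phase wherever nothing else is named, with each barrier counted from the reactant at its lowest located minimum. The overall step has a reaction energy in free energy (harmonic, 1 atm) between the separate, relaxed molecules of the two sides at PBE0-D3(BJ)/def2-SVP//B3LYP-D3(BJ)/def2-SVP in the gas phase that comes to -39.9 kcal/mol. How high is the climb to the saddle point? Keeping the structures of the saddle point and of the minima on both sides as B3LYP-D3(BJ)/def2-SVP gave them, the barrier in free energy (harmonic, 1 atm) above the reactant at its lowest located minimum in the gas phase is 4.9 kcal/mol at B3LYP-D3(BJ)/def2-SVP, 7.3 kcal/mol at M06-2X/6-311+G(d,p), 7.9 kcal/mol at M06-2X/6-31G(d), 7.1 kcal/mol at M06-2X/def2-TZVP and 8.3 kcal/mol at PBE0-D3(BJ)/def2-SVP. The blind forecast of 21.0 kcal/mol for the barrier in free energy (harmonic, 1 atm) above the reactant at its lowest located minimum at PBE0-D3(BJ)/def2-SVP//B3LYP-D3(BJ)/def2-SVP in the gas phase lies 12.7 kcal/mol over the calculated value. For steps of this kind the more reliable ωB97M-V/def2-TZVP puts the reaction energy about 11 kcal/mol lower than PBE0-D3(BJ)/def2-SVP does, which would make it about -51 kcal/mol in free energy for this step.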